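`[CH:7]#[CH:4].c1cncc([S:3][OH:8])c1>>c1cncc([S@:3]([CH:4]=[CH2:7])=[O:8])c1`

`[CH:7]#[CH:4].COc1ccc([S:3][OH:8])cc1>>COc1ccc([S@:3]([CH:4]=[CH2:7])=[O:8])cc1`

Taken from left to right as drawn, each of the two reactions is a syn addition of a sulfenic acid to an alkyne over five centres, giving the vinyl sulfoxide.

The single change between the two reactions is the ring group on S3: the 3-pyridyl member carries a pyridine ring there, the 4-methoxyphenyl member a benzene ring bearing a methoxy group. On the left-hand side of each reaction stand two separate molecules: the alkyne, with its carbons C7 and C4, and a sulfenic acid, in which the ring is joined to S3, S3 to O8 and O8 to H8. On the right-hand side stands one molecule, a sulfoxide in which S3 bears the ring, O8 and a vinyl group. For both members the right-hand side has two bonds that the left-hand side lacks, C4-S3 and C7-H8, and O8-H8 is gone. C7-C4 is a triple bond on the left-hand side and a double bond on the right-hand side; the sulfur-oxygen bond is drawn single on the left-hand side and double on the right-hand side. On both sides the ring group stands directly on S3, an atom whose bonds change. Within that group, the ring nitrogen of the 3-pyridyl member stands meta to the carbon bonded to S3, and the methoxy group of the 4-methoxyphenyl member stands para to it.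

The four numbers rest on the structures optimised at B3LYP-D3(BJ)/def2-SVP; gas phase and electronic energy are common to the four reaction energies; a reaction energy is, for both members, the difference between the separate, relaxed molecules of the two sides, left-hand side subtracted from right-hand side; reaction energies are ranked with their signs, the more negative being the lower, and not ranked at 1.0 kcal/mol or less apart. At M06-2X/def2-TZVP, -27.7 kcal/mol is computed as the reaction energy of the 3-pyridyl member, -29.0 kcal/mol as that of the 4-methoxyphenyl member: a difference of 1.3 kcal/mol, and the 4-methoxyphenyl member lies lower. The reaction energies at ωB97M-V/def2-TZVP are -30.6 kcal/mol (the 3-pyridyl member) and -31.8 kcal/mol (the 4-methoxyphenyl member), so that the 4-methoxyphenyl member lies 1.2 kcal/mol lower. The difference, the 4-methoxyphenyl member's reaction energy less the 3-pyridyl member's, is itself a reaction energy: that of a formal exchange, the 4-methoxyphenyl member's reaction run forwards and the 3-pyridyl member's run backwards. The shifts from M06-2X/def2-TZVP to ωB97M-V/def2-TZVP are -2.9 kcal/mol (the 3-pyridyl member) and -2.8 kcal/mol (the 4-methoxyphenyl member); that takes the difference from -1.3 kcal/mol to -1.2 kcal/mol: a change of 0.1 kcal/mol. In this class, where 279 pairs of 200 reactions are counted, 0.2 kcal/mol is the median size of a difference's change, 2.9 kcal/mol that of a reaction energy's shift; in eight pairs out of ten the change is 0.7 kcal/mol or less; ranking is possible at M06-2X/def2-TZVP for 184 pairs: at ωB97M-V/def2-TZVP the ranking comes out the same in 170, opposite in none, too close to call in 14; this pair is one of the pairs counted for the class. If a further pair from the class is to be judged, carry the difference at M06-2X/def2-TZVP over unchanged; eight times out of ten the difference at ωB97M-V/def2-TZVP lies within 0.7 kcal/mol of that; of the 184 ranked pairs the ranking survives in 170; one reaction energy alone shifts by 2.9 kcal/mol in the median, at least double the 0.2 kcal/mol of a difference; agreement between the two settings is counted; the accuracy of either level is a separate matter. Carried over unchanged, this pair's difference would be off by 0.1 kcal/mol, within the 0.7 kcal/mol allowed; at M06-2X/def2-TZVP as at ωB97M-V/def2-TZVP, the lower reaction energy belongs to the 4-methoxyphenyl member.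

How often such an estimate holds was counted on some computed cases of the class; for further cases it may hold less often.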